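`CC[C:3]#[N+:6][N-:5]C.C[C:4]#[C:7]Br>>CC[c:3]1[n:6][n:5](C)[c:4](C)[c:7]1Br`

`C[N-:5][N+:6]#[C:3]C(F)(F)F.C[C:4]#[C:7]Br>>C[n:5]1[n:6][c:3](C(F)(F)F)[c:7](Br)[c:4]1C`

The pair shown is made of two reactions of a single class: from left to right as drawn, a 1,3-dipolar cycloaddition of a nitrile imine to an alkyne each time.

The alkyne on the left-hand side is one and the same molecule in the ethyl member and the trifluoromethyl member: a triple bond C7-C4, with a bromine atom on C7 and a methyl group on C4. The second molecule on the left-hand side of each member is a nitrile imine with the chain C3, N6, N5: C3 is triply bonded to N6, N6 carries the formal positive charge, and N5 carries the formal negative charge and a methyl group. The right-hand side of each member is a single neutral molecule with a five-membered ring of the atoms C3, N6, N5, C4 and C7. Two bonds stand there that the left-hand side lacks: C3-C7 and N5-C4, each joining atoms of the two separate molecules. No link between two atoms is gone outright. C3-N6 and C7-C4, drawn triple on the left-hand side, are ring bonds on the right-hand side. The one group that is changed is an ethyl group in the ethyl member and a trifluoromethyl group in the trifluoromethyl member. On both sides it sits on C3, an atom whose bonds change.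

Neither kind of energy has structures of its own: structures and harmonic frequencies are those of B3LYP-D3(BJ)/def2-SVP; either member's reaction energy is a difference between the separate, relaxed molecules of the two sides: right-hand side less left-hand side; the level B3LYP-D3(BJ)/def2-SVP and the gas phase are common to the four reaction energies; a difference of 1.0 kcal/mol or less is too close to call; above that, the lower reaction energy is the more negative or less positive one; zero-point correction means adding, for each molecule, the energy that its harmonic vibrations keep at absolute zero.

Taken in electronic energy, the reaction energy is -115.9 kcal/mol in the ethyl member's case and -118.3 kcal/mol in the trifluoromethyl member's; the two differ by 2.4 kcal/mol, with the trifluoromethyl member the lower.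

The ethyl member has a reaction energy of -110.6 kcal/mol in the zero-point-corrected energy, the trifluoromethyl member one of -113.3 kcal/mol, so that the trifluoromethyl member lies 2.7 kcal/mol lower.

Run the trifluoromethyl member's reaction forwards and the ethyl member's backwards, on paper: the energy of that exchange is the trifluoromethyl member's reaction energy less the ethyl member's.

The step from electronic energy to the zero-point-corrected energy changes the reaction energy of the ethyl member by +5.3 kcal/mol and that of the trifluoromethyl member by +5.0 kcal/mol; the difference between the two changes by 0.3 kcal/mol, from -2.4 kcal/mol to -2.7 kcal/mol.

For this class the count runs over 114 pairs, which draw on 136 reactions: a reaction energy shifts by 5.7 kcal/mol in the median, a difference by 0.2 kcal/mol (sizes only); eight in ten differences change by 0.3 kcal/mol at most; 87 pairs can be ranked in electronic energy, and in the zero-point-corrected energy the ranking is unchanged in 86, reversed in none and lost, as too close, in 1; this pair was itself counted.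

On a further pair from this class, take the difference as it stands in electronic energy and use that value in the zero-point-corrected energy: eight pairs out of ten stay within 0.3 kcal/mol; in 86 of the 87 ranked pairs the lower member stays the same; for a single reaction energy the median shift is 5.7 kcal/mol, two times the difference's 0.2 kcal/mol or more; what is measured is the change of the kind of energy, not the error of the harmonic treatment.

The rule, applied to this pair, misses by 0.3 kcal/mol, within the 0.3 kcal/mol allowed; the ranking is the same both times: the trifluoromethyl member lies lower in electronic energy and in the zero-point-corrected energy.

How often such an estimate holds was counted on some computed cases of the class; for further cases it may hold less often.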